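Take this step and look at the groups around its reacting atoms: `COC(=O)[C@@]1(Br)C[C@@H:4]2[C:6](=O)[O:3][C@H:2]1[CH:1]=[CH:9]2>>O=[C:6]=[O:3].COC(=O)[C@@]1(Br)C[CH:4]=[CH:9][CH:1]=[CH:2]1`. The step drawn here, read from left to right, is a retro-Diels-Alder loss of carbon dioxide from the bicyclic adduct of a 2-pyrone and an alkene.

What sits on C2? It carries one hydrogen, the ring oxygen O3 and the alkene carbon C1, and its fourth neighbour is a carbon bearing a bromine atom and a methyl ester group. And on C4? It carries one hydrogen, the carbonyl carbon C6, the alkene carbon C9 and a methylene group, which joins C4 to that same bromine-bearing carbon. You can now see the whole reactant, `COC(=O)[C@@]1(Br)C[C@H:4]2[CH:9]=[CH:1][C@@H:2]1[O:3][C:6]2=O`: C2 and C4 are the bridgeheads, linked through C1 and C9, through O3 and C6, and through the bromine-bearing carbon and the methylene group.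

Which bonds are gone on the product side? C4-C6 breaks and C2-O3 breaks. Which are new? No two atoms that were apart become bonded; the new feature is a set of changed bond orders. O3-C6 rises to a double bond, and the small product is carbon dioxide, `O=C=O`. C4-C9 rises to a double bond, C1-C2 rises to a double bond, and C9-C1 drops to a single bond. The other product, `COC(=O)[C@]1(Br)C=CC=CC1`, is a six-membered carbon ring with two double bonds separated by one single bond.

The comparison is of electronic energies in the gas phase; a reaction energy is the difference between the separate, relaxed molecules of the two sides; the geometries come from B3LYP-D3(BJ)/def2-SVP and stay the same at both levels. The reaction energy of this step is -7.6 kcal/mol at B3LYP-D3(BJ)/def2-SVP, -14.3 kcal/mol at B3LYP-D3(BJ)/def2-TZVP, a shift of -6.7 kcal/mol. Among the 384 steps counted for this class, the shift has a median of -6.7 kcal/mol, eight of ten from -7.5 kcal/mol to -6.2 kcal/mol; this step, one of those counted, lies inside that span. On a further step of the class, the class's rule gives its reaction energy at B3LYP-D3(BJ)/def2-TZVP as the one at B3LYP-D3(BJ)/def2-SVP less 6.7 kcal/mol, usually to within 0.8 kcal/mol, as far as that span reaches from the median; that margin is on the change of level alone. Worked on this step, -7.6 kcal/mol less 6.7 kcal/mol makes -14.3 kcal/mol: the value at B3LYP-D3(BJ)/def2-TZVP, to the tenth.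

How often such an estimate holds was counted on some computed cases of the class; for further cases it may hold less often.

B3LYP-D3(BJ)/def2-TZVP puts this step's reaction energy too low: on the same geometries ωB97M-V/def2-TZVP gives -4.5 kcal/mol.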